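What sits on the reacting atoms? Here is the step as drawn: `c1cc(-[c:11]2[cH:6]cc[c:8]([O:7][CH2:1][CH:3]=[CH2:2])[cH:5]2)ccn1>>C1=C[CH:6]=[C:11](c2ccncc2)[C@H:5]([CH2:2][CH:3]=[CH2:1])[C:8]1=[O:7]`. C8 carries the ether oxygen O7. O7 carries the allyl chain, with C1 as the methylene end on oxygen, C3 in the middle and C2 as the far end. C5 is the ring carbon next to C8, and it carries a hydrogen. C5 also has C11 as its other ring neighbour, and C11 carries the pyridyl group. So the pyridine ring stands right beside the carbon that takes the new bond.

Two bonds are drawn to change. C5-C2 forms. O7-C1 breaks. As drawn, from left to right, this step is a Claisen-type [3,3]-sigmatropic rearrangement of an allyl vinyl or allyl aryl ether, sulfide or amine.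

I read the rest off the product. C8-O7 rises to a double bond. C1-C3 rises to a double bond, and C3-C2 drops to a single bond. In the ring, C6-C11 rises to a double bond. C5-C8 drops to a single bond, and so does C11-C5. I commit to that bookkeeping. The saddle point on this path is a boat: its six ring atoms lie roughly as in the boat form of cyclohexane.

What should all this cost? The forecaster reasoned that a boat should suffer eclipsing and poorer overlap, which should put the barrier above that of a chair. The pyridyl group beside C5 should raise the barrier slightly. The forecaster reasoned that the ring gives up its aromatic character, so the step should cost energy and the transition state should be late. The forecaster reasoned that O7-C1 would change before C5-C2. The oxygen should readily release electron density toward the new carbonyl, and the ring carbon should give up its conjugation reluctantly. The forecaster expected one continuous stage, since no stabilized dissociated pair should offer a place to pause.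

Now I follow the path from the reactant end. Here the level is B3LYP-D3(BJ)/def2-SVP in the gas phase, energies are told in electronic energy and a barrier is measured from the minimum at the reactant end of the path, save where something else is named. The bond orders are of Wiberg's kind, in the IAO basis.

I look at C5-C2 and O7-C1: at 1% of the stretch of the path in which the bonds change, the electronic energy at B3LYP-D3(BJ)/def2-SVP in the gas phase is 15.1 kcal/mol above the minimum at the reactant end of the path, with C5-C2 at 2.69 Å (bond order 0.03), O7-C1 at 1.51 Å (0.87).

Where does the transition state lie? The transition state lies at 55% of the stretch of the path in which the bonds change. The blind forecast that the transition state would be late does not hold: the two forming and breaking bonds have made 55% of their change in bond order at the transition state, on average: by that measure (under 40% early, over 60% late) it is central; where it lies on the way, in per cent of the stretch, is another measure.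

How high is the climb? The calculation finds a barrier that comes to 44.1 kcal/mol in electronic energy above the minimum at the reactant end of the path at ωB97M-V/def2-TZVP//B3LYP-D3(BJ)/def2-SVP in the gas phase. Beside it stands a barrier that comes to 36.9 kcal/mol in electronic energy above the minimum at the reactant end of the path at B3LYP-D3(BJ)/def2-SVP in the gas phase. The blind forecast of 40.0 kcal/mol for the barrier in electronic energy above the minimum at the reactant end of the path at B3LYP-D3(BJ)/def2-SVP in the gas phase came out 3.1 kcal/mol too high.

Do the two bonds change together or one after the other? O7-C1 reaches half of its change at 37% of the stretch of the path in which the bonds change, and C5-C2 reaches half of its change at 65% of that stretch. O7-C1 is further along than C5-C2 at the transition state. As for the sequence of the two bonds, the blind forecast that O7-C1 would change before C5-C2 along the path holds: along the path C5-C2 lags behind O7-C1.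

How many stages does the path have? The forecast that the path would run in one stage holds: the path has a single stage.

I return to C5-C2 and O7-C1: at 98% of the stretch of the path in which the bonds change, the electronic energy at B3LYP-D3(BJ)/def2-SVP in the gas phase is 23.0 kcal/mol above the minimum at the reactant end of the path, with C5-C2 at 1.69 Å (bond order 0.86), O7-C1 at 2.54 Å (0.03).

At 98% of that stretch the path is not yet at its end: the energy there lies 12.2 kcal/mol above the minimum at the product end of the path. The step as drawn carries a reaction energy of 10.8 kcal/mol in electronic energy between the minima at the two ends of the path at B3LYP-D3(BJ)/def2-SVP in the gas phase.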